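In `C1CO[B:4]([CH3:3])O1` the boron atom B4 carries the methyl carbon C3 and two oxygens of a five-membered ring. In `Fc1ccc([C:1](=[O:8])[OH:9])cc1` the carboxyl carbon C1 bears the carbonyl oxygen O8 and the hydroxyl oxygen O9, O9 carries H9, and C1 sits on a benzene ring that also bears fluorine. The step as drawn is `C1CO[B:4]([CH3:3])O1.Fc1ccc([C:1](=[O:8])[OH:9])cc1>>[CH4:3].Fc1ccc([C:1]([O:8][B:4]2OCCO2)=[O:9])cc1`. B4-O8 and C3-H9 form, while B4-C3 and H9-O9 break. The step drawn here, read from left to right, is a protonolysis of a carbon-boron bond by a carboxylic acid through a six-membered ring.

From the structures one would expect the two ring oxygens to keep B4 electron-poor and willing to accept O8. The forecaster reasoned that delivering a proton to C3 would be the demanding part, since this saturated carbon would have no pi system to receive it. The forecaster pictured the shift of H9 from O9 to C3 as the event defining the transition state, with B4-C3 still largely intact there. B4-C3 should then break only afterwards, so H9-O9 would change before B4-C3. The path should thus run in two stages, with the contact between O8 and B4 and the proton shift in the earlier stage and the cleavage of B4-C3 in the later one. The forecaster judged that the transition state would lie midway along the path, since the proton would then be in mid-transfer while B4-C3 would have only started to stretch. The forecaster reasoned that proton transfer onto a saturated carbon would be intrinsically costly, and that this cost would set the barrier.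

What follows is electronic energy at B3LYP-D3(BJ)/def2-SVP in the gas phase, with each barrier counted from the complex of the two partners, wherever nothing else is named. Bond orders are Wiberg bond orders in the IAO basis and charges are IAO charges. The bonds to watch are B4-O8 and H9-O9. In the calculation, once 2% of the stretch of the path in which the bonds change lies behind, the electronic energy at B3LYP-D3(BJ)/def2-SVP in the gas phase has come to 15.2 kcal/mol above the complex of the two partners; B4-O8 measures 2.03 Å (bond order 0.26), C3-H9 measures 2.16 Å (0.02), B4-C3 measures 1.59 Å (0.96), H9-O9 measures 0.98 Å (0.80).

Where does the transition state lie? The transition state comes at 66% of the stretch of the path in which the bonds change. At the transition state, B4-O8 is further along than B4-C3, and at the transition state, H9-O9 and B4-C3 are about equally far along. On the place of the saddle point, the blind forecast that the transition state would be central holds: judged by how far the bond changes have come at the transition state, 50% on average (under 40% early, over 60% late), the transition state is central; the per cent of the stretch says where it lies on the way, which is another measure.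

How high is the climb to it? The calculation gives a 35.7 kcal/mol barrier above the complex of the two partners, in electronic energy at ωB97M-V/def2-TZVP//B3LYP-D3(BJ)/def2-SVP in the gas phase. Beside it stands a 35.8 kcal/mol barrier above the complex of the two partners, in electronic energy at B3LYP-D3(BJ)/def2-SVP in the gas phase. The blind forecast of 30.0 kcal/mol for the barrier in electronic energy above the complex of the two partners at B3LYP-D3(BJ)/def2-SVP in the gas phase came out 5.8 kcal/mol too low.

Do the bonds change together or one after the other? Along the path H9-O9 and C3-H9 change together. For the other two bonds, B4-O8 reaches half of its change at 41% of the stretch of the path in which the bonds change, and B4-C3 reaches half of its change at 68% of that stretch. As to the sequence, the blind forecast that H9-O9 would change before B4-C3 along the path stays open: the calculation does not settle it. The forecast that the path would run in two stages does not hold: the path has a single stage.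

The far side of the saddle point brings C3-H9 and B4-C3 into view. Once 99% of the stretch of the path in which the bonds change lies behind, the electronic energy at B3LYP-D3(BJ)/def2-SVP in the gas phase has come to 7.5 kcal/mol above the complex of the two partners; B4-O8 measures 1.39 Å (bond order 0.98), C3-H9 measures 1.09 Å (0.88), B4-C3 measures 2.42 Å (0.07), H9-O9 measures 1.93 Å (0.03). From the point at 99% of that stretch the energy has 18.5 kcal/mol yet to fall to the minimum at the product end of the path. The step has a -11.0 kcal/mol reaction energy between the minima at the two ends of the path, in electronic energy at B3LYP-D3(BJ)/def2-SVP in the gas phase.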